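Exam question: trace the reaction below along its path, from the reactant end to the product end, and say where the transition state lies and in what order the new bonds change. The reaction as drawn is `CC(C)[N:8]=[N+:7]=[N-:3].N#CC[CH:6]=[CH2:2]>>CC(C)[N:8]1[N:7]=[N:3][C@@H:6](CC#N)[CH2:2]1`. The step drawn here, read from left to right, is a 1,3-dipolar cycloaddition of an azide to an alkene.

The answer starts from the structures. The azide is a chain of three nitrogens, N8, N7 and N3. N8 carries the isopropyl group and is drawn with a double bond to N7; N7 bears the formal positive charge, and N3, the free end of the chain, bears the formal negative charge. The alkene has two reacting carbons. C2 is a methylene end, and C6 carries a hydrogen and the cyanomethyl group.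

In the product as drawn, N8 is bonded to C2 and N3 is bonded to C6. Two bonds form, N8-C2 and N3-C6, and the five atoms N8, N7, N3, C6 and C2 make up a ring. In the drawing, N8-N7 drops to a single bond and C2-C6 drops to a single bond. The isopropyl group stays on N8, and the cyanomethyl group stays on C6, which is a stereocentre in the ring. The nitrogen with the isopropyl group thus bonds to the methylene end, and the free nitrogen bonds to the carbon with the cyanomethyl group.

For the path, two conventions apply. Unless the sentence names something else, read every energy as electronic energy at B3LYP-D3(BJ)/def2-SVP in the gas phase and every barrier as measured from the complex of the two partners. Bond orders are Wiberg bond orders in the IAO basis.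

Take the atom pairs N8 with C2 and N3 with C6: once 2% of the stretch of the path in which the bonds change lies behind, the electronic energy at B3LYP-D3(BJ)/def2-SVP in the gas phase has come to 7.3 kcal/mol above the complex of the two partners; N8-C2 measures 2.52 Å (bond order 0.06), N3-C6 measures 2.68 Å (0.05).

Where does the transition state lie? The transition state is reached at 47% of the stretch of the path in which the bonds change.

How far have the bond changes come there? Judged by how far the bond changes have come at the transition state, 36% on average (under 40% early, over 60% late), the transition state is early; the per cent of the stretch says where it lies on the way, which is another measure.

How high is that point? The climb comes out as a 17.7 kcal/mol barrier at B3LYP-D3(BJ)/def2-SVP in the gas phase, in electronic energy, above the complex of the two partners. Beside it stands a 22.1 kcal/mol barrier at ωB97M-V/def2-TZVP//B3LYP-D3(BJ)/def2-SVP in the gas phase, in electronic energy, above the complex of the two partners.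

Do N8-C2 and N3-C6 change together or one after the other? Along the path N3-C6 and N8-C2 change together. In numbers, N8-C2 is half changed at 57% of the stretch of the path in which the bonds change, and N3-C6 is half changed at 57% of that stretch. At the transition state, N8-C2 and N3-C6 are about equally far along. As for the profile, the path runs in one stage.

Turn once more to N8-C2 and N3-C6: once 97% of the stretch of the path in which the bonds change lies behind, the electronic energy at B3LYP-D3(BJ)/def2-SVP in the gas phase has come to 13.2 kcal/mol below the complex of the two partners; N8-C2 measures 1.59 Å (bond order 0.90), N3-C6 measures 1.60 Å (0.91). The path goes on beyond the point at 97% of that stretch: the energy there is still 9.0 kcal/mol above the minimum at the product end of the path. The calculation gives a -22.2 kcal/mol reaction energy at B3LYP-D3(BJ)/def2-SVP in the gas phase, in electronic energy, between the minima at the two ends of the path.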